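Draw the two partners side by side and the fork is already on the page. The chain `[N-:6]=[N+:3]=[O:1]` has oxygen O1 at one end, nitrogen N6 at the other and N3 between them. The alkene `C/[CH:9]=[CH:7]/C1CCC1` carries a methyl group on C9 and a cyclobutyl ring on C7, and each of these two carbons keeps one hydrogen. Both ends of the chain need a carbon, and the alkene offers two that are not alike: one has a methyl group beside it, the other a four-membered ring.

That gives two ways of pairing the atoms. Path 2 is `[N-:6]=[N+:3]=[O:1].C/[CH:9]=[CH:7]/C1CCC1>>C[C@@H:9]1[N:6]=[N:3][O:1][C@H:7]1C1CCC1`: O1-C7 forms and N6-C9 forms, which puts the oxygen on the carbon with the cyclobutyl ring and the nitrogen on the carbon with the methyl group. Path 1 is `[N-:6]=[N+:3]=[O:1].C/[CH:9]=[CH:7]/C1CCC1>>C[C@@H:9]1[O:1][N:3]=[N:6][C@H:7]1C1CCC1`: O1-C9 forms and N6-C7 forms, which swaps the ends of the chain. On both paths the two new bonds form in the same step and close a ring of five atoms, while C7-C9 drops to a single bond and O1-N3 drops to a single bond. The atoms in the two products are the same; a chemist tells the two rings apart by which carbon holds the oxygen.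

A few plain questions follow from the drawings. How far have the new bonds come at each transition state? How high is each barrier? Does either orientation come out ahead? What do the two alkene carbons look like on the way?

For the progress of the bonds, bond orders are Wiberg bond orders in the IAO basis and charges are IAO charges, at B3LYP-D3(BJ)/def2-SVP. At each transition state the reacting atoms form a ring of five atoms. Take path 2 and its pair of new bonds: O1-C7 has made 34% of its change in bond order at the transition state of path 2, and N6-C9 has made 45% of its change in bond order. Turning to path 1, with the chain the other way round on the alkene, O1-C9 has made 35% of its change in bond order at the transition state of path 1, and N6-C7 has made 44% of its change in bond order. On position along the path, the transition state is early in both paths.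

Now the height of the two passes. Unless something else is named, an energy here is an electronic energy at ωB97M-V/def2-TZVP on geometries from B3LYP-D3(BJ)/def2-SVP in the gas phase and a barrier is counted from the separated molecules. Set side by side, the barrier in electronic energy above the separated molecules at ωB97M-V/def2-TZVP//B3LYP-D3(BJ)/def2-SVP in the gas phase on path 2, 27.7 kcal/mol, and that on path 1, 27.9 kcal/mol, are about the same. Between the two, the barrier in electronic energy above the separated molecules at ωB97M-V/def2-TZVP//B3LYP-D3(BJ)/def2-SVP in the gas phase of path 1 and that of path 2 lie 0.2 kcal/mol apart, which counts as about the same. On the question of which orientation to draw, path 2 and path 1 lie too close to name a winner.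

Next, the alkene carbons at these saddle points. On path 2, C7 is the carbon taking the oxygen and C9 the carbon taking the nitrogen, and the optimised structure has C7 with a charge of -0.06 e at the transition state of path 2 and C9 with a charge of -0.11 e. On path 1 the carbons swap roles, and the optimised structure shows C9 with a charge of -0.05 e at the transition state of path 1 and C7 with a charge of -0.12 e. For the two ends of the chain, the two paths are about the same in the charge on O1 and the charge on N6, all at the transition state.

Past the transition states lie the two five-membered rings. For these products, the reaction energy in electronic energy between the separate, relaxed molecules of the two sides at ωB97M-V/def2-TZVP//B3LYP-D3(BJ)/def2-SVP in the gas phase on path 2, -15.0 kcal/mol, and that on path 1, -14.7 kcal/mol, are about the same. The method behind the geometries offers its own view of the two passes, and there the barrier in electronic energy above the separated molecules at B3LYP-D3(BJ)/def2-SVP in the gas phase on path 2, 22.3 kcal/mol, and that on path 1, 22.5 kcal/mol, are about the same.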